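Question: what is the barrier of the step `COC[N:6]=[N+:2]=[N-:3].CC(=O)c1ccc([C:7]#[CH:9])cc1>>COC[n:6]1[n:2][n:3][cH:9][c:7]1-c1ccc(C(C)=O)cc1`, and which of its possible numbers does that word name?

N6 of the azide carries the methoxymethyl group, N2 is the central nitrogen and N3 the terminal one. C7 of the alkyne carries the aryl ring with its acetyl group in the para position, and C9 is the terminal carbon with its hydrogen. The bonds N6-C7 and N3-C9 form, so a ring closes. The product has a five-membered ring of N6, N2, N3, C9 and C7, with the methoxymethyl group on N6 and the aryl ring on the neighbouring C7. As drawn, from left to right, this step is a 1,3-dipolar cycloaddition of an azide to an alkyne.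

The forecaster reasoned that the barrier would be that of the uncatalysed thermal process. Both the azide and the alkyne would have to bend on the way to the transition state, and the gain from the new ring would come only after it. The acetyl group should make the alkyne a slightly better partner for the azide, and the methoxymethyl group beside the aryl group should raise this path slightly. The forecaster reasoned that the two new sigma bonds and the new ring would release energy, and that conjugation with the aryl group would add to it.

For the numbers that answer the question, unless the sentence names something else, read every energy as electronic energy at ωB97M-V/def2-TZVP on geometries from B3LYP-D3(BJ)/def2-SVP in the gas phase and every barrier as measured from the separated molecules. The calculation gives the saddle point a barrier of 17.6 kcal/mol at ωB97M-V/def2-TZVP//B3LYP-D3(BJ)/def2-SVP in the gas phase, in electronic energy, above the separated molecules. The blind forecast of 25.0 kcal/mol for the barrier in electronic energy above the separated molecules at ωB97M-V/def2-TZVP//B3LYP-D3(BJ)/def2-SVP in the gas phase came out 7.4 kcal/mol too high.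

The answer depends on the kind of energy. Zero-point energy comes first, and the step then shows a barrier of 18.3 kcal/mol at ωB97M-V/def2-TZVP//B3LYP-D3(BJ)/def2-SVP in the gas phase, in electronic energy with zero-point energy, above the separated molecules. Enthalpy gives a barrier of 17.9 kcal/mol at ωB97M-V/def2-TZVP//B3LYP-D3(BJ)/def2-SVP in the gas phase, in enthalpy, above the separated molecules. Free energy is next, with a barrier of 31.1 kcal/mol at ωB97M-V/def2-TZVP//B3LYP-D3(BJ)/def2-SVP in the gas phase, in free energy (harmonic, 1 atm), above the separated molecules. The treatment of low modes after Grimme gives each vibration an entropy between that of a harmonic oscillator and that of a free rotor, closer to the rotor the softer the vibration, while zero-point energy and enthalpy stay harmonic. That treatment yields a barrier of 32.2 kcal/mol at ωB97M-V/def2-TZVP//B3LYP-D3(BJ)/def2-SVP in the gas phase, in free energy (low modes after Grimme, 1 atm), above the separated molecules. The standard state comes last, and the harmonic treatment now yields a barrier of 29.2 kcal/mol at ωB97M-V/def2-TZVP//B3LYP-D3(BJ)/def2-SVP in the gas phase, in free energy (harmonic, 1 M), above the separated molecules. The softened low modes give a barrier of 30.3 kcal/mol at ωB97M-V/def2-TZVP//B3LYP-D3(BJ)/def2-SVP in the gas phase, in free energy (low modes after Grimme, 1 M), above the separated molecules.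

The answer also depends on the method applied to fixed structures. Keeping the structures of the saddle point and of the minima on both sides as B3LYP-D3(BJ)/def2-SVP gave them, the barrier in electronic energy above the separated molecules in the gas phase is 11.8 kcal/mol at B3LYP-D3(BJ)/def2-SVP, 19.3 kcal/mol at B3LYP/6-31G(d), 15.4 kcal/mol at M06-2X/6-31G(d), 15.0 kcal/mol at PBE0-D3(BJ)/def2-TZVP and 17.6 kcal/mol at ωB97M-V/def2-TZVP. Taken as shifts, going from B3LYP-D3(BJ)/def2-SVP to B3LYP/6-31G(d)//B3LYP-D3(BJ)/def2-SVP, in electronic energy in the gas phase, raises the barrier, counted from the separated molecules, by 7.5 kcal/mol. Going from B3LYP-D3(BJ)/def2-SVP to M06-2X/6-31G(d)//B3LYP-D3(BJ)/def2-SVP, in electronic energy in the gas phase, raises the barrier, counted from the separated molecules, by 3.6 kcal/mol. Likewise, going from B3LYP-D3(BJ)/def2-SVP to PBE0-D3(BJ)/def2-TZVP//B3LYP-D3(BJ)/def2-SVP, in electronic energy in the gas phase, raises the barrier, counted from the separated molecules, by 3.2 kcal/mol.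

What remains is where the step leads. The step has a reaction energy of -66.6 kcal/mol at ωB97M-V/def2-TZVP//B3LYP-D3(BJ)/def2-SVP in the gas phase, in electronic energy, between the minima at the two ends of the path. The calculation also holds a reaction energy of -64.4 kcal/mol at B3LYP-D3(BJ)/def2-SVP in the gas phase, in electronic energy, between the minima at the two ends of the path. The step further shows a reaction energy of -74.7 kcal/mol at ωB97M-V/def2-TZVP//B3LYP-D3(BJ)/def2-SVP in the gas phase, in electronic energy, between the separate, relaxed molecules of the two sides. The blind forecast of -56.0 kcal/mol for the reaction energy in electronic energy between the separate, relaxed molecules of the two sides at ωB97M-V/def2-TZVP//B3LYP-D3(BJ)/def2-SVP in the gas phase came out 18.7 kcal/mol too high.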